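Which bonds have to be made, and which have to give way, in this reaction: `CC(=O)[N-:7]/[N+:6](C)=[N:8]/C.C/[CH:3]=[CH:1]/OC(F)(F)F>>CC(=O)[N:7]1[N:6](C)[N:8](C)[C@@H:1](OC(F)(F)F)[C@@H:3]1C`? Two bonds have to be made, N8-C1 and N7-C3, and none breaks outright. As drawn, from left to right, this step is a 1,3-dipolar cycloaddition of an azimine to an alkene.

Look at the left-hand molecule. It is a chain of three nitrogens, N7, N6 and N8, with N6 in the middle. N7 bears an acetyl group and the formal negative charge. N6 bears a methyl group and the formal positive charge, and it is joined to N7 by a single bond and to N8 by a double bond. N8, at the other end of the chain, bears a methyl group of its own.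

What about the right-hand molecule? It is an alkene, drawn trans, and its two reacting carbons are C1 and C3. C1 bears one hydrogen and the trifluoromethoxy group, attached through oxygen. C3 bears one hydrogen and a methyl group.

Which end of the chain meets which carbon? As drawn, N8, the end with the methyl group, bonds to C1, the carbon with the oxygen substituent. N7, the end with the acetyl group, bonds to C3, the carbon with the methyl group.

And the two double bonds? N8-N6 drops to a single bond, and C1-C3 drops to a single bond.

What do you have in the product? A five-membered ring of three nitrogens and two carbons, closed by the new bonds N8-C1 and N7-C3. The formal charges on N7 and N6 are gone. C1 now bears N8 as well as its oxygen substituent, and C3 now bears N7 as well as its methyl group.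

On geometries from B3LYP-D3(BJ)/def2-SVP throughout: electronic energies in the gas phase, with barriers from the separated molecules. 15.3 kcal/mol at B3LYP/def2-SVP, 4.7 kcal/mol at B3LYP-D3(BJ)/def2-SVP: this step's barrier moves by -10.6 kcal/mol between the two. Among the 154 steps of its class computed alike the median move is -10.3 kcal/mol; between -11.6 kcal/mol and -8.5 kcal/mol lie eight of ten: this step lies inside that span. For a next step of this class computed alike: add the class's median to the barrier at B3LYP/def2-SVP and allow for 1.8 kcal/mol: so near the sum came to the barrier at B3LYP-D3(BJ)/def2-SVP in eight of ten or more of these steps. This step's own sum, 5.0 kcal/mol, misses its barrier at B3LYP-D3(BJ)/def2-SVP by 0.3 kcal/mol: within the allowance. This step's barrier is better taken from ωB97M-V/def2-TZVP, which on the same geometries gives 12.1 kcal/mol.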